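Groups at the reacting atoms, straight from the drawing: `CC[C:9]#[N+:3][CH2-:6].COC[CH:8]=[CH2:2]>>CC[C:9]1=[N:3][CH2:6][CH2:2][C@H:8]1COC`.

As drawn, from left to right, this step is a 1,3-dipolar cycloaddition of a nitrile ylide to an alkene.

On the left stands the nitrile ylide `CC[C:9]#[N+:3][CH2-:6]`. An ethyl group sits on C9, which is triple-bonded to N3; N3 carries the formal positive charge, and its other neighbour is C6, a methylene end with the formal negative charge. Its partner is the alkene `COC[CH:8]=[CH2:2]`, an ether with a methoxymethyl group on C8. C8 bears one hydrogen and is double-bonded to C2, a methylene end. On the right stands one neutral molecule, `CC[C:9]1=[N:3][CH2:6][CH2:2][C@H:8]1COC`, with a five-membered ring holding one nitrogen and four carbons.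

Two new bonds link the partners: C9-C8 forms and C6-C2 forms. The C8-C2 double bond drops to a single bond. The ylide's carbon-nitrogen triple bond appears in the product as the ring's one double bond, and neither formal charge remains. C9 now carries the ethyl group, N3 and C8. C8 is a stereocentre, drawn with one configuration, and carries the methoxymethyl group, one hydrogen, C2 and C9. C6 and C2 stand side by side as two methylene groups in the ring.

Electronic energies in the gas phase are used throughout; one set of geometries, optimised at B3LYP-D3(BJ)/def2-SVP, serves both levels; a reaction energy is the difference between the separate, relaxed molecules of the two sides. This step's reaction energy reads -66.1 kcal/mol at B3LYP/def2-SVP and -73.5 kcal/mol at B3LYP-D3(BJ)/def2-SVP: a shift of -7.4 kcal/mol. Over 262 counted steps of this class, the shift has its median at -7.4 kcal/mol; -9.0 kcal/mol to -6.1 kcal/mol holds eight of ten; this step is among those counted and lies inside that span. On a further step of the class, the reaction energy at B3LYP-D3(BJ)/def2-SVP is estimated as the one at B3LYP/def2-SVP less 7.4 kcal/mol, allowing 1.6 kcal/mol (how far the span above reaches from its median); it is the shift's spread that the margin measures: how near either level comes to the true value is another matter. On this step -66.1 kcal/mol less 7.4 kcal/mol gives -73.5 kcal/mol, which is the value computed at B3LYP-D3(BJ)/def2-SVP to the tenth.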